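Question: in `C[Si](C)(C)/[CH:8]=[C:11](F)/[CH:6]=[CH:5]\[CH:3]=[CH:2]/[CH3:4]>>C[Si](C)(C)[CH2:8]/[C:11](F)=[CH:6]\[CH:5]=[CH:3]/[CH:2]=[CH2:4]`, what has to happen at H4-C8 and H4-C4, and what becomes of the carbon chain between C4 and C8?

The step drawn here, read from left to right, is a [1,7]-sigmatropic hydrogen shift.

The bond H4-C8 has to be made and the bond H4-C4 has to be broken; these are the two bonds that form and break as drawn. Reactant and product are isomers, so every atom of the one is found in the other.

The reactant is an open-chain conjugated triene of seven carbon atoms, which run in the order C8, C11, C6, C5, C3, C2, C4. Its double bonds are C8-C11, C6-C5 and C3-C2, and the links between them are the single bonds C11-C6 and C5-C3. C4 is the methyl end of the chain: it carries H4 and two further hydrogens and is joined to C2 by a single bond. C8 is the other end, a vinylic carbon that carries one hydrogen and a trimethylsilyl group. C11 carries the fluorine atom, and C6, C5, C3 and C2 carry one hydrogen each.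

Between the two ends, every carbon-carbon bond of the chain changes. C4-C2 rises to a double bond, C3-C5 rises to a double bond and C6-C11 rises to a double bond. C2-C3 drops to a single bond, C5-C6 drops to a single bond and C11-C8 drops to a single bond.

What is new in the product: C4 is a terminal methylene carbon, C8 is a saturated carbon that bears the former H4, another hydrogen and the trimethylsilyl group, and the conjugated triene spans C11 to C4, with the fluorine on C11 at its end.

Both barriers count from the reactant at its lowest located minimum, at B3LYP-D3(BJ)/def2-SVP in the gas phase, with geometries and harmonic frequencies of that level; in this class one molecule passes through the saddle point. Added here is the change in zero-point energy, the energy that a molecule's vibrations keep even at absolute zero. In electronic energy 21.6 kcal/mol, with zero-point energy 18.9 kcal/mol: this reaction's correction comes to -2.7 kcal/mol. 333 reactions counted for the class: a median correction of -2.6 kcal/mol, four in five between -3.0 kcal/mol and -2.2 kcal/mol. Taking 2.6 kcal/mol off the electronic barrier of each of these reactions gave the one with zero-point energy to within 0.4 kcal/mol in at least four cases in five: the margin to keep. Here: 21.6 kcal/mol less 2.6 kcal/mol leaves 19.0 kcal/mol, against 18.9 kcal/mol computed: 0.1 kcal/mol apart, inside the margin.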